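I start with what is drawn. The dipole is `CC(=O)/[CH:2]=[N+:8](\C)[CH2-:6]`. C2 carries an acetyl group and one hydrogen, and it is double-bonded to N8. N8 carries a methyl group and a formal positive charge. C6 sits next to N8 as a bare methylene end with a formal negative charge. The alkene is `CC(=O)O[CH:3]=[CH2:5]`. C3 carries the acetoxy group through its oxygen. C5 is a bare methylene end.

So each partner has one substituted carbon and one unsubstituted end. Two bonds form, and the product is a five-membered ring holding the nitrogen. I see two ways to pair the ends. In one pairing C2-C3 forms and C6-C5 forms. The substituted carbons end up bonded: `CC(=O)/[CH:2]=[N+:8](\C)[CH2-:6].CC(=O)O[CH:3]=[CH2:5]>>CC(=O)O[C@@H:3]1[C@@H:2](C(C)=O)[N:8](C)[CH2:6][CH2:5]1`. In the other pairing C2-C5 forms and C6-C3 forms. The substituted carbons end up apart: `CC(=O)/[CH:2]=[N+:8](\C)[CH2-:6].CC(=O)O[CH:3]=[CH2:5]>>CC(=O)O[C@H:3]1[CH2:6][N:8](C)[C@@H:2](C(C)=O)[CH2:5]1`.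

Each pairing has two shapes. In endo the acetoxy group points to the side of the dipole's middle atom, and in exo it points away from that side. That gives four paths: exo bonded, endo apart, endo bonded, exo apart. All four transition states are s-cis at the acetyl group.

What would one expect from the structures alone? The forecaster reasoned, probably mistakenly, that the acetyl group would put the largest empty-orbital coefficient on C2; that coefficient more likely lies on the far end, C6. It reasoned that the acetoxy oxygen would push density onto C5. From its premises the forecaster expected the best orbital match between C2 and C5. It argued that this pairing would also keep the acetyl and acetoxy groups away from each other. The apart paths should then lie below the bonded paths. The forecaster thought that the endo shape would gain contacts near the nitrogen. The exo shape would lose those contacts. Endo should then lie below exo within each pairing.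

Now the energies. Unless the sentence names something else, read every energy as electronic energy at ωB97M-V/def2-TZVP on geometries from B3LYP-D3(BJ)/def2-SVP in the gas phase and every barrier as measured from the separated molecules. The blind forecast that the barriers would rise in the order the endo substituted carbons apart path, the exo substituted carbons apart path, the endo substituted carbons bonded path and the exo substituted carbons bonded path does not hold: in rising order of the barrier in electronic energy above the separated molecules at ωB97M-V/def2-TZVP//B3LYP-D3(BJ)/def2-SVP in the gas phase: the endo substituted carbons bonded path, 0.6 kcal/mol; the endo substituted carbons apart path, 3.5 kcal/mol, and the exo substituted carbons apart path, 3.7 kcal/mol, and the exo substituted carbons bonded path, 4.1 kcal/mol, about the same.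

I set the two endo paths side by side. The endo substituted carbons bonded path is favoured over the endo substituted carbons apart path, of the paths computed. I put a number on that gap. The barrier in electronic energy above the separated molecules at ωB97M-V/def2-TZVP//B3LYP-D3(BJ)/def2-SVP in the gas phase of the endo substituted carbons apart path lies 2.9 kcal/mol above that of the endo substituted carbons bonded path.

Now I look inside the transition states. The bond orders are of Wiberg's kind, in the IAO basis, at B3LYP-D3(BJ)/def2-SVP. The transition state is early in all four paths.

I take the paths one at a time, beginning with exo bonded. C2-C3 has made 25% of its change in bond order at the transition state of the exo substituted carbons bonded path, and C6-C5 has made 35% of its change in bond order. Its saddle point has a synchronicity of 0.83 at the transition state of the exo substituted carbons bonded path.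

Endo apart is next. C2-C5 has made 26% of its change in bond order at the transition state of the endo substituted carbons apart path, and C6-C3 has made 34% of its change in bond order. I note a synchronicity of 0.86 at the transition state of the endo substituted carbons apart path.

Then endo bonded. C2-C3 has made 23% of its change in bond order at the transition state of the endo substituted carbons bonded path, and C6-C5 has made 38% of its change in bond order. The calculation has a synchronicity of 0.76 at the transition state of the endo substituted carbons bonded path.

Then exo apart. C2-C5 has made 29% of its change in bond order at the transition state of the exo substituted carbons apart path, and C6-C3 has made 34% of its change in bond order. Here I read a synchronicity of 0.91 at the transition state of the exo substituted carbons apart path.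

That leaves the products, each with its ring closed. The product `CC(=O)O[C@H]1CCN(C)[C@@H]1C(C)=O` comes with a reaction energy on the exo substituted carbons bonded path of -62.1 kcal/mol in electronic energy between the separate, relaxed molecules of the two sides at ωB97M-V/def2-TZVP//B3LYP-D3(BJ)/def2-SVP in the gas phase. The product `CC(=O)O[C@@H]1C[C@H](C(C)=O)N(C)C1` comes with a reaction energy on the endo substituted carbons apart path of -62.8 kcal/mol in electronic energy between the separate, relaxed molecules of the two sides at ωB97M-V/def2-TZVP//B3LYP-D3(BJ)/def2-SVP in the gas phase. The product `CC(=O)O[C@@H]1CCN(C)[C@@H]1C(C)=O` comes with a reaction energy on the endo substituted carbons bonded path of -61.5 kcal/mol in electronic energy between the separate, relaxed molecules of the two sides at ωB97M-V/def2-TZVP//B3LYP-D3(BJ)/def2-SVP in the gas phase. The product `CC(=O)O[C@H]1C[C@H](C(C)=O)N(C)C1` comes with a reaction energy on the exo substituted carbons apart path of -61.8 kcal/mol in electronic energy between the separate, relaxed molecules of the two sides at ωB97M-V/def2-TZVP//B3LYP-D3(BJ)/def2-SVP in the gas phase.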